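In `O=S(=O)(c1ccccc1)[CH:2]=[N+:9]=[N-:8].C[C:1]#[CH:7]>>C[C:1]1=[CH:7][C@@H:2](S(=O)(=O)c2ccccc2)[N:9]=[N:8]1` a phenylsulfonyl group and a hydrogen sit on the diazo carbon C2. Next to C2 stands N9, the inner nitrogen of the diazo group, with N8 at its end. On the alkyne, C1 carries a methyl group and C7 carries a hydrogen. As drawn, from left to right, this step is a 1,3-dipolar cycloaddition of a diazo compound to an alkyne. C2-C7 and N8-C1 are the new bonds, and C2-N9 drops to a single bond. The product is a five-membered ring of C2, C7, C1, N8 and N9, with C2 as its saturated carbon.

The forecaster reasoned that the sulfonyl group would pull electron density from the dipole. It reasoned that this would weaken one frontier orbital interaction and strengthen the reverse one, so the two should largely offset each other. The methyl group on C1 should add a little resistance at the forming N8-C1 bond. For the whole step the forecaster expected energy to be released. It reasoned that the two new sigma bonds should outweigh the lost pi bond of the alkyne and the weak cumulated diazo system. It thought the sulfonyl group should steady the diazo reactant and trim the energy released.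

Now the height of the climb. Barriers are counted from the separated molecules; unless something else is named they are given in electronic energy, in the gas phase, at ωB97M-V/def2-TZVP//B3LYP-D3(BJ)/def2-SVP. For this pair of molecules the calculation gives a barrier in electronic energy above the separated molecules at ωB97M-V/def2-TZVP//B3LYP-D3(BJ)/def2-SVP in the gas phase that comes to 18.4 kcal/mol. The blind forecast of 19.0 kcal/mol for the barrier in electronic energy above the separated molecules at ωB97M-V/def2-TZVP//B3LYP-D3(BJ)/def2-SVP in the gas phase came out 0.6 kcal/mol too high, which counts as a hit.

The separated molecules are one place to start the count. The other start yields a barrier in electronic energy above the complex of the two partners at ωB97M-V/def2-TZVP//B3LYP-D3(BJ)/def2-SVP in the gas phase that comes to 22.2 kcal/mol. The gap between the two starts can also be read with the method used for the geometries. Counted from the complex of the two partners the barrier in electronic energy at B3LYP-D3(BJ)/def2-SVP in the gas phase is 6.5 kcal/mol higher than counted from the separated molecules. The depth of the complex is no sharp number here: in a double-zeta basis close partners borrow each other's basis functions, and that lowers both the complex and the transition state by a few kcal/mol against the separated molecules.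

Now the geometries stay fixed and only the method changes. With the saddle point and the minima on both sides kept as optimised at B3LYP-D3(BJ)/def2-SVP, the barrier in electronic energy above the separated molecules in the gas phase comes to 12.3 kcal/mol at B3LYP-D3(BJ)/def2-SVP, 10.6 kcal/mol at B3LYP-D3(BJ)/6-31G(d), 20.2 kcal/mol at M06-2X/def2-TZVP, 20.5 kcal/mol at ωB97X-D/def2-TZVP and 18.4 kcal/mol at ωB97M-V/def2-TZVP. Each change can also be read as a step away from the geometry's own method. Going from B3LYP-D3(BJ)/def2-SVP to B3LYP-D3(BJ)/6-31G(d)//B3LYP-D3(BJ)/def2-SVP, in electronic energy in the gas phase, lowers the barrier, counted from the separated molecules, by 1.7 kcal/mol. Going from B3LYP-D3(BJ)/def2-SVP to M06-2X/def2-TZVP//B3LYP-D3(BJ)/def2-SVP, in electronic energy in the gas phase, raises the barrier, counted from the separated molecules, by 7.9 kcal/mol. Going from B3LYP-D3(BJ)/def2-SVP to ωB97X-D/def2-TZVP//B3LYP-D3(BJ)/def2-SVP, in electronic energy in the gas phase, raises the barrier, counted from the separated molecules, by 8.2 kcal/mol.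

Last come the surroundings of the molecules. Going from the gas phase to a conductor-like polarizable continuum model of toluene at B3LYP-D3(BJ)/def2-SVP, in electronic energy, raises the barrier, counted from the separated molecules, by 1.5 kcal/mol. Going from the gas phase to the SMD (solvation model based on density) continuum model of toluene at B3LYP-D3(BJ)/def2-SVP, in electronic energy, moves the barrier, counted from the separated molecules, by 0.4 kcal/mol, which counts as about the same. Going from the gas phase to a conductor-like polarizable continuum model of acetonitrile at B3LYP-D3(BJ)/def2-SVP, in electronic energy, raises the barrier, counted from the separated molecules, by 2.7 kcal/mol. Going from the gas phase to the SMD (solvation model based on density) continuum model of acetonitrile at B3LYP-D3(BJ)/def2-SVP, in electronic energy, raises the barrier, counted from the separated molecules, by 1.4 kcal/mol.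

That leaves the place where the step leads. The step ends on a reaction energy in electronic energy between the separate, relaxed molecules of the two sides at ωB97M-V/def2-TZVP//B3LYP-D3(BJ)/def2-SVP in the gas phase that comes to -56.3 kcal/mol. The blind forecast of -48.0 kcal/mol for the reaction energy in electronic energy between the separate, relaxed molecules of the two sides at ωB97M-V/def2-TZVP//B3LYP-D3(BJ)/def2-SVP in the gas phase came out 8.3 kcal/mol too high. The path shows a reaction energy in electronic energy between the minima at the two ends of the path at ωB97M-V/def2-TZVP//B3LYP-D3(BJ)/def2-SVP in the gas phase that comes to -52.5 kcal/mol. It also shows a reaction energy in electronic energy between the minima at the two ends of the path at B3LYP-D3(BJ)/def2-SVP in the gas phase that comes to -50.7 kcal/mol.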